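`Fc1ccc([C:5]#[N+:7][CH2-:9])cc1.c1coc([C:8]#[N:6])n1>>Fc1ccc([C:5]2=[N:7][CH2:9][N:6]=[C:8]2c2ncco2)cc1`

`Fc1ccc([C:5]#[N+:7][CH2-:9])cc1.COC[C:8]#[N:6]>>COC[C:8]1=[N:6][CH2:9][N:7]=[C:5]1c1ccc(F)cc1`

The two reactions shown share their class: either one, taken from left to right as drawn, is a 1,3-dipolar cycloaddition of a nitrile ylide to a cyano group.

The two reactions differ in one group, the one on C8: the oxazol-2-yl member has an oxazol-2-yl ring there, joined through the ring carbon between its oxygen and nitrogen, and the methoxymethyl member has a methoxymethyl group, joined through its methylene carbon. The left-hand side of each reaction holds two separate molecules. One is common to both members: a nitrile ylide with a fluorophenyl ring on C5 and a negatively charged methylene carbon, C9, on the positively charged N7. The other is the nitrile that carries the varied group, with C8 and N6 as its cyano group. The right-hand side of each reaction is one uncharged molecule built around a five-membered ring of three carbons and two nitrogens. It has two bonds that the left-hand side lacks: C5-C8 forms, and C9-N6 forms. No bond is gone outright. The triple bond C8-N6 is drawn as a double bond on the right, and the ylide's triple bond is likewise drawn as a double bond there. In both members the varied group is attached directly to C8, an atom whose bonds change: on the left to the cyano carbon, on the right to the ring carbon bonded to C5 and N6.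

Both reaction energies are defined alike: the difference between the separate, relaxed molecules of the two sides, with the left-hand side subtracted; what is compared throughout is the electronic reaction energy at B3LYP-D3(BJ)/def2-SVP; which member has the lower, that is the more negative, reaction energy is said only for differences above 1.0 kcal/mol; structures are not part of the comparison: reactants and products are the gas-phase ones in both media.

For the reaction energy in the gas phase the calculation returns -65.6 kcal/mol for the oxazol-2-yl member and -64.4 kcal/mol for the methoxymethyl member; the oxazol-2-yl member's reaction energy is the lower of the two, by 1.2 kcal/mol.

Taken in a conductor-like polarizable continuum model of acetonitrile, the reaction energy is -63.5 kcal/mol in the oxazol-2-yl member's case and -61.1 kcal/mol in the methoxymethyl member's; the difference comes to 2.4 kcal/mol, and the lower value belongs to the oxazol-2-yl member.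

The difference, the methoxymethyl member's reaction energy less the oxazol-2-yl member's, is what a formal exchange would cost or give: the methoxymethyl member's reaction forwards together with the oxazol-2-yl member's backwards.

The step from the gas phase to the conductor-like model of acetonitrile changes the reaction energy of the oxazol-2-yl member by +2.1 kcal/mol and that of the methoxymethyl member by +3.3 kcal/mol; with its sign, the difference is +1.2 kcal/mol before and +2.4 kcal/mol after the change, 1.2 kcal/mol apart.

In this class, where 38 pairs of 30 reactions are counted, signs aside, the median is 2.3 kcal/mol for a reaction energy's shift and 0.4 kcal/mol for a difference's change, and 1.4 kcal/mol bounds the change in eight pairs out of ten; ranking is possible in the gas phase for 27 pairs: in the conductor-like model of acetonitrile the ranking comes out the same in 23, opposite in none, too close to call in 4; that count includes this pair.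

If a further pair from the class is to be judged, no correction is applied: the difference in the gas phase is taken over in the conductor-like model of acetonitrile, and eight times out of ten that misses by 1.4 kcal/mol or less; in 23 of the 27 ranked pairs the lower member stays the same; for a single reaction energy the median shift is 2.3 kcal/mol, two times the difference's 0.4 kcal/mol or more; the accuracy of the continuum model is not what these counts test.

This pair: a change of 1.2 kcal/mol in the difference, within the 1.4 kcal/mol that covers eight pairs in ten; the oxazol-2-yl member stays the lower member, in the gas phase and in the conductor-like model of acetonitrile.

How often such an estimate holds was counted on some computed cases of the class; for further cases it may hold less often.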